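I start with the drawing: `C1([C@@]([C:2]#[CH:5])(O)C=CN(C1=O)[C@H]1[C@@H]([C@H](O)[C@@H](CO)O1)O)(F)F.c1(ccc(cc1)C[N:8]=[N+:3]=[N-:4])F>>C1([C@](O)([c:2]2[cH:5][n:8](Cc3ccc(cc3)F)[n:3][n:4]2)C=CN([C@@H]2O[C@H](CO)[C@H]([C@H]2O)O)C1=O)(F)F`.

The forecaster pictured C5-N8 and C2-N4 forming in one concerted step. The forecaster saw the drawings, the changing bonds, the method and what was asked, and no number. In kind, the step is a cycloaddition of an azide to a terminal alkyne that gives the 1,4-triazole.

I read the structures myself next. C5 is the terminal alkyne carbon and bears the hydrogen. C2 is joined to a ring carbon that carries a hydroxyl group. That ring carbon stands next to the difluoromethylene carbon. The ring has six atoms, and its nitrogen bears the sugar ring. N8 carries the fluorobenzyl group through a methylene carbon. N3 is the central azide nitrogen and N4 is the terminal one. In the product these azide nitrogens and the two alkyne carbons make up the triazole.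

Now the barrier. The forecaster reasoned that the main cost would be bending both the azide and the alkyne. It thought that the substituent at C2 would withdraw electrons inductively. It judged that this pull would help the barrier only slightly. It assumed that the fluorobenzyl group would have little electronic effect. The forecaster argued that the transition state should recover some attraction between the two molecules. It expected a barrier somewhat below that of a simple azide and alkyne pair.

Now the lengths. The forecaster expected an early transition state. It reasoned that C5-N8 at the unhindered terminal carbon should be shorter than C2-N4. The forecaster thought that the substituent at C2 would delay bond formation there. It argued that the substituted azide nitrogen would tend to lead.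

That is the forecast. I turn to the calculation.

The origin of coordinates and energies is a neural network potential named OrbMol v2. The potential was trained to match ωB97M-V/def2-TZVPD. Geometries and energies both include a correction from a small network taught on similar steps at the potential's target DFT level.

Barriers are counted from the separated molecules, as gas-phase electronic energy.

The computation finds a barrier that comes to 13.8 kcal/mol. The blind guess of 16.0 kcal/mol for the barrier proved 2.2 kcal/mol too high. The barrier is that of a single starting conformer.

For the overall step I note an energy of reaction of -84.6 kcal/mol between the separated, relaxed molecules of both sides.

I take the finished ring first. It shows C5-N8 measuring 1.35 Å at the product end and C2-N4 at 1.36 Å at the path's end.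

I turn to the saddle point. GFN2-xTB gave both the charges and the Wiberg bond orders. The forming bonds carry a C5-N8 bond order of 0.29 at the transition state and a C2-N4 bond order of 0.26. The alkyne bond and the azide bonds carry a C5-C2 bond order of 2.56, an N8-N3 bond order of 1.47 and an N3-N4 bond order of 2.10.

Now the distances at the saddle point. The optimised structure has a C5-N8 separation of 2.08 Å at the transition state. The guess of 2.14 Å for C5-N8 was 0.06 Å too long. At the substituted carbon the geometry has C2-N4 measuring 2.19 Å at the saddle. The guess of 2.26 Å for C2-N4 ended up 0.07 Å too long.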